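Which bonds have to be made and broken, by their labels, can be read off the reaction as drawn: `C[C@H:4](c1cccnc1)/[CH:6]=[CH:1]\[CH:2]=[CH2:8]>>C/[C:4](c1cccnc1)=[CH:6]/[CH:1]=[CH:2]\[CH3:8]`. The step drawn here, read from left to right, is a [1,5]-sigmatropic hydrogen shift.

The bond to make is H4-C8 and the bond to break is H4-C4. The reactant, `[CH2:8]=[CH:2]/[CH:1]=[CH:6]\[C@H:4](C)c1cccnc1`, is an open-chain conjugated diene with a saturated carbon on one end. Running along the chain, C8 is a terminal methylene carbon, double-bonded to C2. C2 is joined by a single bond to C1, C1 is double-bonded to C6, and C6 is joined by a single bond to C4. C2, C1 and C6 each carry one hydrogen. The C6-C1 double bond is drawn cis, with C4 and C2 on the same side.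

C4 is a stereocentre as drawn. It bears H4, a methyl group, a pyridine ring and the chain through C6. The pyridine ring is attached through a ring carbon, and one further ring carbon stands between that carbon and the ring nitrogen. The ring and the methyl group on C4 have no bond on the list of changes.

In the same step, H4 leaves C4 and ends up on C8, at the far end of the five-carbon chain. C2-C8 drops to a single bond and C6-C1 drops to a single bond. C4-C6 rises to a double bond and C1-C2 rises to a double bond.

What is new in the product, `[CH3:8]/[CH:2]=[CH:1]\[CH:6]=[C:4](\C)c1cccnc1`, is a methyl group at C8 and a diene that now reaches from C4 to C2. C4 bears no hydrogen and is no longer a stereocentre; it holds its methyl group and the pyridine ring on the new C4-C6 double bond, with the ring cis to C1. The new C1-C2 double bond is drawn cis, with C8 and C6 on the same side.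

Both barriers count from the reactant at its lowest located minimum, at B3LYP-D3(BJ)/def2-SVP, with geometries and harmonic frequencies of that level, as an ideal gas at 298.15 K and 1 atm; in this class one molecule passes through the saddle point. The Gibbs free energy of activation is the electronic barrier plus the changes in zero-point energy and thermal enthalpy, plus the entropy term, which is minus the temperature times the change in entropy. 33.3 kcal/mol in electronic energy, 31.2 kcal/mol in free energy: a correction of -2.1 kcal/mol. In the 610 reactions counted for this class the median correction is -1.9 kcal/mol, four in five from -2.9 kcal/mol to -1.1 kcal/mol; here it lies inside that range. A margin of 1.0 kcal/mol around the electronic barrier less 1.9 kcal/mol took in at least four in five of these reactions: keep it for a further reaction. For this reaction the median correction gives 31.4 kcal/mol, the computed barrier 31.2 kcal/mol: a gap of 0.2 kcal/mol, inside the margin.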